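We begin at the reactant end of the path, with the two partners as drawn: `COC(=O)C[C:6]#[N+:8][S-:3].C[C:2](C)=[N:9]C(F)(F)F>>COC(=O)C[C:6]1=[N:8][S:3][C:2](C)(C)[N:9]1C(F)(F)F`. Let us take the drawing slowly. In `COC(=O)C[C:6]#[N+:8][S-:3]`, C6 and N8 share a triple bond, N8 carries the positive formal charge, and S3, attached to N8, carries the negative one. C6 also holds a methylene group, and that methylene leads on to the ester group. In `C[C:2](C)=[N:9]C(F)(F)F`, C2 and N9 share a double bond; C2 bears two methyl groups and N9 bears the trifluoromethyl group.

The step drawn here, read from left to right, is a 1,3-dipolar cycloaddition of a nitrile sulfide to an imine.

Reading the two sides against each other, we see that two bonds form, C6-N9 and S3-C2. N9-C2 drops to a single bond, and C6-N8 drops to a double bond. The product `COC(=O)C[C:6]1=[N:8][S:3][C:2](C)(C)[N:9]1C(F)(F)F` has a five-membered ring. Walking round it, we pass C6, N8, S3, C2 and N9 and come back to C6. The formal charges of the left-hand side are gone, the two methyl groups stay on C2, and the trifluoromethyl group stays on N9.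

Two conventions go on the board now. The setting, unless another is named: electronic energy, B3LYP-D3(BJ)/def2-SVP, the gas phase, with a barrier measured from the complex of the two partners. Also, by bond order is meant the Wiberg bond order in the IAO basis.

What distances separate C6 from N9 and S3 from C2 at the opening of the stretch in which these bonds change, and how high is that point? The point at 1% of the stretch of the path in which the bonds change has an electronic energy at B3LYP-D3(BJ)/def2-SVP in the gas phase of 6.2 kcal/mol above the complex of the two partners, with 2.58 Å for C6-N9 (bond order 0.04), 2.97 Å for S3-C2 (0.07).

We keep our eyes on the same four atoms, C6, N9, S3 and C2, as we go up. How high does the climb go? The climb comes out as a barrier of 12.9 kcal/mol above the complex of the two partners, in electronic energy at B3LYP-D3(BJ)/def2-SVP in the gas phase. Beside it stands a barrier of 14.6 kcal/mol above the complex of the two partners, in electronic energy at ωB97M-V/def2-TZVP//B3LYP-D3(BJ)/def2-SVP in the gas phase.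

Where does the transition state lie? The transition state comes at 34% of the stretch of the path in which the bonds change. Judged by how far the bond changes have come at the transition state, 31% on average (under 40% early, over 60% late), the transition state is early; the per cent of the stretch says where it lies on the way, which is another measure. The path has a single stage.

Beyond the transition state, what lengths and bond orders do C6-N9 and S3-C2 have, and what is the energy there? The point at 51% of the stretch of the path in which the bonds change has an electronic energy at B3LYP-D3(BJ)/def2-SVP in the gas phase of 6.9 kcal/mol above the complex of the two partners, with 1.77 Å for C6-N9 (bond order 0.65), 2.50 Å for S3-C2 (0.51).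

The path goes on beyond the point at 51% of that stretch: the energy there is still 31.6 kcal/mol above the minimum at the product end of the path. For the step as a whole, the calculation gives a reaction energy that comes to -24.7 kcal/mol between the minima at the two ends of the path, in electronic energy at B3LYP-D3(BJ)/def2-SVP in the gas phase.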